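How far along its path does the saddle point of this step lie, and where does that stand among steps of its kind?

Let us start at the reactant end of the path, with every bond still as drawn. The step, with its reacting atoms labelled, is `CC(=O)c1ccc([C:8]2=[CH:1][CH2:5]O[CH2:6]2)cc1>>CC(=O)c1ccc(-[c:8]2[cH:1][cH:5]o[cH:6]2)cc1.[H][H]`. The step drawn here, read from left to right, is a loss of dihydrogen from a five-membered ring (a 1,4-elimination across the ring).

Take the reactant `CC(=O)c1ccc([C:8]2=[CH:1][CH2:5]O[CH2:6]2)cc1` atom by atom. It is a dihydrofuran: a five-membered ring of four carbons and one oxygen, holding one carbon-carbon double bond. Attached to this ring is a benzene ring, which carries an acetyl group para to the point of attachment. Now walk around the five-membered ring. C8 carries the aryl group and no hydrogen, and it is double-bonded to C1. C1 carries one hydrogen and is joined by a single bond to C5. C5 is a methylene carbon bonded to the ring oxygen, and H5 is one of its two hydrogens. The oxygen links C5 to C6, the second methylene carbon, which has H6 as one of its two hydrogens and a single bond back to C8. So both carbons that give up a hydrogen stand next to the ring oxygen. C6 has the aryl-bearing C8 as its neighbour, whereas C5 has C1, with its one hydrogen.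

The products are `CC(=O)c1ccc(-[c:8]2[cH:1][cH:5]o[cH:6]2)cc1`, a furan that bears the same acetyl-substituted benzene ring on C8, and dihydrogen, `[H][H]`. Now the bonds. H5-C5 breaks, C6-H6 breaks, and the two departing hydrogens meet as H5-H6 forms. That makes one bond formed and two broken, all in the same step. The carbon framework of the ring changes with them: C5-C1 rises to a double bond, C8-C6 rises to a double bond, and C1-C8 drops to a single bond. In the furan, C1, C5 and C6 each carry one hydrogen, and C8 still carries the aryl group. The acetyl group and the benzene ring stand unchanged on both sides of the reaction as drawn.

At B3LYP-D3(BJ)/def2-SVP in the gas phase: electronic energies, counted from the minimum at the reactant end of the path; a bond's progress is the share made of its change in Wiberg bond order between the path's two ends. 51.3 kcal/mol up to the saddle point, +12.5 kcal/mol from end to end of the path. The saddle point has H5-H6 at 1.06 Å (bond order 0.42), H5-C5 at 1.52 Å (bond order 0.45) and C6-H6 at 1.50 Å (bond order 0.47). The 128 steps of its class, computed alike, have a median of 47% for how far the three forming and breaking bonds have come at the saddle point, and eight of ten lie between 45% and 55%; here it is 48% on the mean: this step lies inside that span. Of these steps the half with a reaction energy of +10.1 kcal/mol or under has its saddle points at a median of 45%, the other half at 48%: in this class the bonds have come less far at the saddle points of the less uphill steps; this step is of the more uphill half. Three classes, computed alike and ordered by their median reaction energies, each with that median and, behind it, the median of how far the bonds have come at its saddle points: an allylboration of an aldehyde, 67 steps: -36.4 kcal/mol, 38%; a transfer of two hydrogens from an amine borane to a carbonyl group, 97 steps: -15.3 kcal/mol, 38%; this step's class, 128 steps: +10.1 kcal/mol, 47%. In this step's class the bonds have come within 8 points of the class's median in eight of ten or more of the steps: so much to allow for on a next step of the class; less far the less uphill that next step is.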